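The forecaster could see the drawn structures and the bonds that change, but it could not see a single computed number. The step as drawn is `C[C:5](C)([CH3:4])[O:9][C:1](N(c1nnn[nH]1)c1c2ncn(c2ncn1)CC(OCC)=O)=[O:6]>>c1nc2c(ncnc2N(c2[nH]nnn2)[C:1](=[O:9])[OH:6])n1CC(=O)OCC.C[C:5](C)=[CH2:4]`. Read left to right, the step is a loss of isobutene from a tert-butyl carbamate.

In the reactant, C1 is double-bonded to O6 and single-bonded to O9, and O9 is joined to the tertiary carbon C5. C4 is a methyl carbon on C5 and carries H4. In the products, O6-H4 forms, O9-C5 breaks and C4-H4 breaks. C1-O6 turns into a single bond. C1-O9 turns into a double bond, and so does C5-C4.

The forecaster pictured a single concerted elimination. It expected O6 to take H4 from C4 in the same act that breaks O9-C5. It also expected O9-C5 to stretch well ahead of the hydrogen transfer. C5 should take on considerable carbocation character with support from its two methyl groups and C4. The forecaster reasoned that the matching negative charge would be shared between O6 and O9. The transition state should look like a tight ion pair. The forecaster concluded that O9-C5 would be very long there. The forecaster judged that C4-H4 would be moderately stretched because O6 should be basic and quite negative.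

For the barrier, the forecaster looked at the nitrogen on C1. It reasoned that the purine-like ring and the tetrazole ring would draw the nitrogen lone pair away from the carbonyl. That should make the carbamate a better leaving group and lower the barrier. A less basic O6 should offset some of that gain. The forecaster argued that a purely electronic barrier would lack the reduction from zero-point energy loss in the moving hydrogen. In the gas phase, charge separation would get no help. The forecaster weighed these effects to reach one figure.

Both geometries and energies were produced by the neural network potential OrbMol v2. The potential was trained to match ωB97M-V with def2-TZVPD. Electronic energies were corrected by a small network taught on like steps at the potential's target DFT level. Barriers start from the reactant-side minimum, in gas-phase electronic energy. The step faces a 36.1 kcal/mol barrier; the blind guess of 36.0 kcal/mol for the barrier came out 0.1 kcal/mol too low. For the step as a whole there is an energy of reaction of 8.8 kcal/mol between the minima at either end, with the products still together as one complex. The path was followed from one starting conformer.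

Now the bonds themselves. GFN2-xTB provided the bond orders, of Wiberg's kind. The saddle point has O6-H4 measuring 1.48 Å at the transition state and a bond order of 0.23 for O6-H4. The product has O6-H4 of length 0.98 Å at the product end of the path. Around C1, the saddle point shows a bond order of 1.40 for C1-O6 in the transition structure and a bond order of 1.47 for C1-O9. The two alkene carbons show a bond order of 1.36 for C5-C4.

Then comes the bond to C5, with a bond order of 0.13 for O9-C5. The reactant has an O9-C5 separation of 1.48 Å in the path's first minimum. The saddle point has O9-C5 at 2.33 Å in the transition structure; the forecast of 2.35 Å for O9-C5 came out 0.02 Å too long.

The remaining bond is the one between C4 and its hydrogen. The reactant has C4-H4 measuring 1.09 Å at the reactant end of the path. The saddle point shows a bond order of 0.58 for C4-H4 in the transition state, with a C4-H4 length of 1.22 Å in the transition structure. The forecast of 1.30 Å for C4-H4 ended up 0.08 Å too long. Electronic energies contain no zero-point energy, and a hydrogen moves in this step.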